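The bonds to be made and broken carry their atom labels in the drawing: `C[N+:1](C)([O-:3])[CH2:7][CH2:2]C#N>>C[N:1](C)[OH:3].N#C[CH:2]=[CH2:7]`. As drawn, from left to right, this step is a Cope elimination. On the left stands a single molecule, `C[N+:1](C)([O-:3])[CH2:7][CH2:2]C#N`, an amine oxide. N1 carries a formal plus charge and O3 a formal minus charge. N1 is bonded to O3, to two methyl groups and to the methylene carbon C7. C7 is bonded to C2, and C2 bears the cyano group and the hydrogen H2. The right side has two molecules: dimethylhydroxylamine, `C[N:1](C)[OH:3]`, and acrylonitrile, `[CH2:7]=[CH:2]C#N`. One new bond stands on the product side, H2-O3, and it makes O3 the oxygen of a hydroxyl group. Two bonds are gone: H2-C2, between the hydrogen and the carbon with the cyano group, and C7-N1, between the chain and the nitrogen. O3, which takes up H2, is bonded to N1, which gives up C7. C2-C7 rises to a double bond, with C7 as the terminal methylene of the alkene. The formal charges are absent on the product side, where N1 is a neutral nitrogen. In this class one molecule becomes two; each reaction energy is the difference between the separate, relaxed molecules of the two sides: what the product side has, less what the reactant side has; geometries, harmonic frequencies and energies are all computed at B3LYP-D3(BJ)/def2-SVP in the gas phase; free energies are for ideal gases at 298.15 K, each species at 1 atm. This step's reaction energy: 7.3 kcal/mol in electronic energy, -9.0 kcal/mol in free energy; the correction is -16.3 kcal/mol. By itself the entropy term is -13.5 kcal/mol: each of the two products has translation and rotation of its own, where the one reactant had a single share; the remaining -2.8 kcal/mol of the correction comes from zero-point energy and thermal enthalpy. Class aside, over 8,144 computed steps in which one molecule becomes two, none larger than 24 non-hydrogen atoms, the median correction is -15.1 kcal/mol, four in five from -17.1 kcal/mol to -13.3 kcal/mol; so a step of no known class is estimated by its electronic reaction energy less 15.1 kcal/mol, with 2.0 kcal/mol as the margin. That margin comes from the steps counted, most of which lose a small molecule, and does not hold for every class: many steps that split a molecule take off about 18 kcal/mol. The 66 steps counted for this class have their median correction at -17.1 kcal/mol, and four in five of the corrections lie between -18.4 kcal/mol and -16.2 kcal/mol; this step's own correction lies inside that range. With the class known, take 17.1 kcal/mol off a further step's electronic reaction energy to get the one in free energy, with a margin of 1.3 kcal/mol, as far as that range reaches from the median; such a margin covers the correction alone and says nothing of how accurate either reaction energy is. On this step the coarser rule gives -7.8 kcal/mol against -9.0 kcal/mol computed: 1.2 kcal/mol apart, inside the coarser rule's margin of 2.0 kcal/mol. By the class's rule the estimate is 7.3 kcal/mol less 17.1 kcal/mol, or -9.8 kcal/mol: a gap of 0.8 kcal/mol to the computed -9.0 kcal/mol, inside that rule's margin of 1.3 kcal/mol; on this step the class's rule is the closer of the two.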